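Exam question: trace the step `[CH2:1]=[NH+:3][CH2-:7].CC(=O)N(C)[CH:8]=[CH2:9]>>CC(=O)N(C)[C@@H:8]1[CH2:7][NH:3][CH2:1][CH2:9]1` from the reactant end to the product end, and state how high its barrier is and where its transition state lies.

Two bonds have to be made, C1-C9 and C7-C8. C1-N3 drops to a single bond, and C9-C8 drops to a single bond. The first reactant, `[CH2:1]=[NH+:3][CH2-:7]`, is a chain of three heavy atoms: C1 is a methylene carbon joined to N3 by a double bond, N3 carries a hydrogen and a formal plus charge, and C7 carries a formal minus charge. The second reactant, `CC(=O)N(C)[CH:8]=[CH2:9]`, has its double bond between C8 and C9. C8 bears the amide nitrogen with its methyl and acetyl groups, and C9 is a methylene end. Each end of the chain meets one carbon of that double bond: C1 goes to C9 and C7 goes to C8. The drawn product, `CC(=O)N(C)[C@H:8]1[CH2:9][CH2:1][NH:3][CH2:7]1`, holds a five-membered ring that contains N3, which is neutral there and carries one hydrogen. The ring atoms are C1, C9, C8, C7 and N3, with the amide nitrogen on C8.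

As drawn, from left to right, this step is a 1,3-dipolar cycloaddition of an azomethine ylide to an alkene.

To read the path, unless something else is named, barriers are counted from the complex of the two partners and given in electronic energy, in the gas phase, at B3LYP-D3(BJ)/def2-SVP. For the bonds, by bond order is meant the Wiberg bond order in the IAO basis.

In the calculation, take the two pairs of atoms that are to bond, C1 with C9 and C7 with C8: once 4% of the stretch of the path in which the bonds change lies behind, the electronic energy at B3LYP-D3(BJ)/def2-SVP in the gas phase has come to 1.8 kcal/mol above the complex of the two partners; C1-C9 measures 2.73 Å (bond order 0.10), C7-C8 measures 2.82 Å (0.08).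

Where on the path does the transition state lie? The transition state lies at 34% of the stretch of the path in which the bonds change.

How high does it stand? The path carries a barrier that comes to 4.9 kcal/mol in electronic energy above the complex of the two partners at B3LYP-D3(BJ)/def2-SVP in the gas phase. Beside it stands a barrier that comes to 6.6 kcal/mol in electronic energy above the complex of the two partners at ωB97M-V/def2-TZVP//B3LYP-D3(BJ)/def2-SVP in the gas phase.

How far have the two forming bonds come at the transition state? At the transition state the two forming bonds stand, on average, at 27% of their change in bond order; under 40% counts as early and over 60% as late, so it is early; the per cent of the stretch measures something else, the place on the way. Along the path the bonds change in one stage.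

Look again at C1-C9 and C7-C8: once 76% of the stretch of the path in which the bonds change lies behind, the electronic energy at B3LYP-D3(BJ)/def2-SVP in the gas phase has come to 20.6 kcal/mol below the complex of the two partners; C1-C9 measures 1.77 Å (bond order 0.87), C7-C8 measures 2.11 Å (0.71). The point at 76% of that stretch is not the path's end: its energy stands 33.3 kcal/mol above the minimum at the product end of the path. The step has a -53.9 kcal/mol reaction energy in electronic energy between the minima at the two ends of the path at B3LYP-D3(BJ)/def2-SVP in the gas phase. For steps of this kind the more reliable ωB97M-V/def2-TZVP puts the reaction energy about 9 kcal/mol lower than B3LYP-D3(BJ)/def2-SVP does, which would make it about -63 kcal/mol for this step.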